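`O=[C:5]=[CH:1]F.C1CC1[CH:8]=[O:6]>>O=[C:5]1[C@H:1](F)[C@@H:8](C2CC2)[O:6]1`

`O=[C:5]=[CH:1]Cl.C1CC1[CH:8]=[O:6]>>O=[C:5]1[C@@H:1](Cl)[C@H:8](C2CC2)[O:6]1`

The pair shown is made of two reactions of a single class: from left to right as drawn, a [2+2] cycloaddition of a ketene with a carbonyl compound to a beta-lactone each time.

Both reactions share one carbonyl partner, an aldehyde with a cyclopropyl group on its carbonyl carbon C8 and with O6 as its oxygen. In the fluoro member and in the chloro member alike, the left-hand side holds that aldehyde and a ketene, whose carbonyl carbon is C5 and whose other carbon is C1. Each right-hand side is one molecule, a beta-lactone with a ring of four atoms. The right-hand side has two bonds that the left-hand side lacks: C1-C8 and C5-O6 are new. C1-C5 drops to a single bond, and C8-O6 drops to a single bond. The one changed group is the halogen, fluorine in the fluoro member and chlorine in the chloro member. On each side it sits directly on C1, an atom whose bonds change.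

Gas phase and electronic energy are common to the four reaction energies; either member's reaction energy is a difference between the separate, relaxed molecules of the two sides: right-hand side less left-hand side; structures are not part of the comparison: reactants and products are those optimised at B3LYP-D3(BJ)/def2-SVP for both levels; lower means more negative or less positive, and a lower member is named only where the two differ by more than 1.0 kcal/mol.

The reaction energies at B3LYP-D3(BJ)/def2-SVP are -41.4 kcal/mol (the fluoro member) and -34.7 kcal/mol (the chloro member), so that the fluoro member lies 6.7 kcal/mol lower.

Taken at B3LYP-D3(BJ)/def2-TZVP, the reaction energy is -35.6 kcal/mol in the fluoro member's case and -29.1 kcal/mol in the chloro member's; the difference comes to 6.5 kcal/mol, and the lower value belongs to the fluoro member.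

Subtracting the fluoro member's reaction energy from the chloro member's gives the energy of a formal exchange: the chloro member's reaction forwards, the fluoro member's backwards.

From B3LYP-D3(BJ)/def2-SVP to B3LYP-D3(BJ)/def2-TZVP, +5.8 kcal/mol is the shift of the fluoro member's reaction energy and +5.6 kcal/mol that of the chloro member's; the difference reads +6.7 kcal/mol at B3LYP-D3(BJ)/def2-SVP and +6.5 kcal/mol at B3LYP-D3(BJ)/def2-TZVP and so changes by 0.2 kcal/mol.

Within the class (461 counted pairs from 357 reactions), the median sizes are 6.2 kcal/mol for the shift of a reaction energy and 0.4 kcal/mol for the change of a difference; in eight pairs out of ten the change stays at 1.1 kcal/mol or less; a lower member can be named at B3LYP-D3(BJ)/def2-SVP in 393 pairs: at B3LYP-D3(BJ)/def2-TZVP the same member is lower in 382, the other in none, and the call is too close in 11; this pair is part of that count.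

If a further pair from the class is to be judged, the difference at B3LYP-D3(BJ)/def2-SVP is kept as the estimate at B3LYP-D3(BJ)/def2-TZVP, with 1.1 kcal/mol either way covering eight cases out of ten; in 382 of the 393 ranked pairs the lower member stays the same; single reaction energies are shifted at least twice as much, 6.2 kcal/mol against 0.4 kcal/mol in the median; agreement between the two settings is counted; the accuracy of either level is a separate matter.

For this pair the rule is off by 0.2 kcal/mol, a miss within the 1.1 kcal/mol that covers eight pairs in ten; the ranking is the same both times: the fluoro member lies lower at B3LYP-D3(BJ)/def2-SVP and at B3LYP-D3(BJ)/def2-TZVP.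

How often such an estimate holds was counted on some computed cases of the class; for further cases it may hold less often.

With the geometries unchanged, a better level, ωB97M-V/def2-TZVP, gives reaction energies of -42.7 kcal/mol for the fluoro member and -35.8 kcal/mol for the chloro member.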